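Look first at what sits on the reacting atoms in `C[N-:8][N+:4]#[C:3]C(F)(F)F.C[C:6]#[C:7]Br>>C[n:8]1[n:4][c:3](C(F)(F)F)[c:7](Br)[c:6]1C`. On one partner, `C[N-:8][N+:4]#[C:3]C(F)(F)F`, N8 carries a methyl group and C3 carries a trifluoromethyl group, while N4, the atom between them, carries no group at all. On the other partner, `C[C:6]#[C:7]Br`, the triple bond C7-C6 has a bromine on C7 and a methyl group on C6. The formal charges are drawn on the two nitrogens, minus on N8 and plus on N4, and N4 is tied to C3 by a triple bond. No hydrogen stands on any of the five reacting atoms.

The step drawn here, read from left to right, is a 1,3-dipolar cycloaddition of a nitrile imine to an alkyne.

Now follow the atoms on the drawing. The chain N8, N4, C3 has N8 and C3 as its end atoms, and C7 and C6 are the two carbons of the triple bond. Each new bond joins an atom of one partner to an atom of the other: C3-C7 forms at one end of the chain, and N8-C6 forms at the other. Those are the two bonds that form, and nothing is cut. N4-N8, C3-N4 and C7-C6 all stay in place as links of the new ring. Every atom of the two partners turns up in the product, `C[n:8]1[n:4][c:3](C(F)(F)F)[c:7](Br)[c:6]1C`, which is a ring of five atoms in the order N8, N4, C3, C7, C6. Its drawing has no formal charges left, and C3-N4 and C7-C6, drawn as triple bonds on the left, are ring bonds on the right.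

The groups all stay on the atoms that carried them. The bromine on C7 now stands between C3, with its trifluoromethyl group, and C6, with its methyl group. The methyl groups on N8 and C6 are neighbours on the ring, and N4 remains the one ring atom with no group. At the saddle point, the reacting atoms N8, N4, C3, C7 and C6 form a ring of five atoms.

Energies are electronic, at B3LYP-D3(BJ)/def2-SVP in the gas phase, counted from the complex of the two partners; how far a bond has come means the share made of its change in Wiberg bond order between the path's two ends. The step has a barrier of 12.5 kcal/mol and a reaction energy of -112.3 kcal/mol. The saddle point in numbers: C3-C7 2.35 Å (bond order 0.21) and N8-C6 2.50 Å (bond order 0.16). The 149 steps of its class, computed alike, have a median of 15% for how far the two forming bonds have come at the saddle point, and eight of ten lie between 13% and 17%; here it is 15% on the mean: this step lies inside that span. Cut in two at their median reaction energy, -107.9 kcal/mol, these steps part so: the more downhill half has its saddle points at a median of 14%, the other half at 16%: 2 points apart, the more downhill half the less far along, but step by step the tie is weak (a correlation of +0.44 between reaction energy and progress; under +0.50): in this class the two halves do not part clearly; this step is of the more downhill half. From class to class: of the 87 classes computed alike, the third whose median reaction energies are the most downhill (-107.9 kcal/mol to -31.5 kcal/mol) has its classes' saddle points at a median of 27%, the middle third 39%, the third at the uphill end (-9.5 kcal/mol to +39.7 kcal/mol) 51%; this step's class, at -107.9 kcal/mol, is of the first third; for related steps textbooks know this direction, the more downhill the earlier the saddle point, as the Hammond postulate. Within 2 points of the median of this step's class: there lie eight of ten or more of its steps, and so much a next step of the class has to allow for.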